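`C[N+:4]([C-:1](c1ccc(C(F)(F)F)cc1)[CH:8]=[CH2:2])=[CH2:3]>>C[N:4]1[C:1](c2ccc(C(F)(F)F)cc2)=[CH:8][CH2:2][CH2:3]1`

`C[Si](C)(C)[C-:1]([CH:8]=[CH2:2])[N+:4](C)=[CH2:3]>>C[Si](C)(C)[C:1]1=[CH:8][CH2:2][CH2:3][N:4]1C`

Taken from left to right as drawn, the one reaction is a 1,5-electrocyclisation of a C-vinyl azomethine ylide and so is the other.

The 4-(trifluoromethyl)phenyl member and the trimethylsilyl member share one reacting chain, running C3, N4, C1, C8, C2. On the left-hand side of each stands an open-chain molecule with two formal charges. N4 is positive, carries a methyl group and is double bonded to the methylene end C3. C1 is negative and is singly bonded to N4 and to C8, and C8 is double bonded to the methylene end C2. On the right-hand side of each stands a five-membered ring with one nitrogen atom and no formal charges. The right-hand side has C3-C2 as a new bond, and this bond closes the ring. N4-C3 drops to a single bond, C8-C2 drops to a single bond, and C1-C8 rises to a double bond. The one group that is changed stands on C1: the 4-(trifluoromethyl)phenyl group, bound through a ring carbon, in the one member, and the trimethylsilyl group, bound through silicon, in the other. On the left-hand side, the group sits on the negative carbon of the chain. On the right-hand side, it sits on the ring, on C1, an end of the new double bond and a neighbour of N4. C1 is an end of C1-C8, and the new bond C3-C2 lies further off, with C8 and N4 between it and C1.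

The reaction energies compared are electronic ones, from the single level B3LYP-D3(BJ)/def2-SVP; for both members the reaction energy is taken between the reactant and the product, each at its lowest located minimum, right-hand side less left-hand side; lower means further towards the negative; at 1.0 kcal/mol or less apart, two reaction energies are too close to call; the same structures, those optimised in the gas phase, are used in both media. Taken in the gas phase, the reaction energy is -38.0 kcal/mol in the 4-(trifluoromethyl)phenyl member's case and -41.0 kcal/mol in the trimethylsilyl member's; the difference comes to 3.0 kcal/mol, and the lower value belongs to the trimethylsilyl member. The reaction energies in a conductor-like polarizable continuum model of acetonitrile are -36.2 kcal/mol (the 4-(trifluoromethyl)phenyl member) and -38.6 kcal/mol (the trimethylsilyl member): the trimethylsilyl member is lower in reaction energy by 2.4 kcal/mol. The difference, the trimethylsilyl member's reaction energy less the 4-(trifluoromethyl)phenyl member's, is itself a reaction energy: that of a formal exchange, the trimethylsilyl member's reaction run forwards and the 4-(trifluoromethyl)phenyl member's run backwards. As the medium changes, the 4-(trifluoromethyl)phenyl member's reaction energy shifts by +1.8 kcal/mol, the trimethylsilyl member's by +2.4 kcal/mol; with its sign, the difference is -3.0 kcal/mol before and -2.4 kcal/mol after the change, 0.6 kcal/mol apart. Within the class (122 counted pairs from 78 reactions), the median shift of a reaction energy is 1.8 kcal/mol in size, the median change of a difference 0.7 kcal/mol; eight in ten differences change by 1.5 kcal/mol or less; for the 107 pairs that can be ranked in the gas phase, the ranking in the conductor-like model of acetonitrile is the same in 93, reversed in 1 and too close to call in 13; this pair is part of that count. Looking ahead to the next pair of this class, estimate the difference in the conductor-like model of acetonitrile by the one in the gas phase; eight times out of ten the two lie within 1.5 kcal/mol; of the 107 ranked pairs the ranking survives in 93; single reaction energies are shifted at least twice as much, 1.8 kcal/mol against 0.7 kcal/mol in the median; the 1.5 kcal/mol reflects how the differences scatter, not how accurate the continuum model is. This pair's own difference changes by 0.6 kcal/mol between the two settings, within the rule's 1.5 kcal/mol; the trimethylsilyl member stays the lower member, in the gas phase and in the conductor-like model of acetonitrile.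

How often such an estimate holds was counted on some computed cases of the class; for further cases it may hold less often.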